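Which bonds have to be made and which broken, by atom label, in `COC(=O)C[C:2]#[N+:9][S-:8].CC(=O)[C:7]#[CH:1]>>COC(=O)C[c:2]1[n:9][s:8][cH:1][c:7]1C(C)=O`?

The step drawn here, read from left to right, is a 1,3-dipolar cycloaddition of a nitrile sulfide to an alkyne.

C2-C7 forms and S8-C1 forms. No atom pair bonded on the left stands apart on the right. C2-N9 is drawn triple on the left and as a ring bond on the right, and C7-C1 is drawn the same way.

What reacts on the left? The nitrile sulfide `COC(=O)C[C:2]#[N+:9][S-:8]` is a methyl ester whose methylene carbon carries the dipole. C2 is joined to that methylene carbon and, by the triple bond, to N9. N9 bears the formal positive charge, and S8, bonded to N9, bears the formal negative charge. The alkyne `[CH:1]#[C:7]C(C)=O` is a ketone: C7 bears the acetyl group, and C1 is the terminal carbon with its hydrogen.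

What stands on the right? The product `COC(=O)Cc1nscc1C(C)=O` is an isothiazole, a five-membered ring with no formal charges.

Which group lies where on that ring? The ring runs C2, N9, S8, C1, C7. The new bond C2-C7 links the carbon with the methylene ester arm to the carbon with the acetyl group, and the new bond S8-C1 puts sulfur on the carbon with the hydrogen.

The comparison is of electronic energies in the gas phase; by reaction energy is meant the difference between the separate, relaxed molecules of the two sides; both levels are run on one set of geometries, from B3LYP-D3(BJ)/def2-SVP.

At B3LYP-D3(BJ)/def2-SVP this step's reaction energy is -90.7 kcal/mol; at ωB97M-V/def2-TZVP it is -95.8 kcal/mol: the reaction energy shifts by -5.1 kcal/mol.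

In this class, with 396 steps counted, the shift has a median of -6.5 kcal/mol, eight of ten from -8.3 kcal/mol to -4.7 kcal/mol; this step, one of those counted, lies inside that span.

On a further step of the class, the estimate of the reaction energy at ωB97M-V/def2-TZVP is the value at B3LYP-D3(BJ)/def2-SVP less 6.5 kcal/mol, usually to within 1.8 kcal/mol (how far the span above reaches from its median); the margin is on the shift between the two levels alone, not on how accurate either level is.

Worked on this step, -90.7 kcal/mol less 6.5 kcal/mol makes -97.2 kcal/mol; at ωB97M-V/def2-TZVP the calculation gives -95.8 kcal/mol, a gap of 1.4 kcal/mol, inside the margin.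

How often such an estimate holds was counted on some computed cases of the class; for further cases it may hold less often.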